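The difluoromethyl member is `FC(F)[C:4]#[N+:1][S-:9].FC(F)(F)/[N:7]=[CH:3]/c1ccccc1>>FC(F)[C:4]1=[N:1][S:9][C@@H:3](c2ccccc2)[N:7]1C(F)(F)F`, and the cyanomethyl member is `N#CC[C:4]#[N+:1][S-:9].FC(F)(F)/[N:7]=[CH:3]/c1ccccc1>>N#CC[C:4]1=[N:1][S:9][C@H:3](c2ccccc2)[N:7]1C(F)(F)F`. Taken from left to right as drawn, the one reaction is a 1,3-dipolar cycloaddition of a nitrile sulfide to an imine and so is the other.

The same imine stands on the left-hand side of both members: N7 bears a trifluoromethyl group, C3 bears a phenyl ring and one hydrogen, and a double bond joins N7 and C3. Beside it stands a nitrile sulfide, an open chain of the three atoms C4, N1 and S9, drawn with a triple bond C4-N1, a positive formal charge on N1 and a negative formal charge on S9. The right-hand side of each member holds one molecule, a five-membered ring of C4, N1, S9, C3 and N7 that carries no formal charges. Two bonds stand there that the left-hand side lacks: C4-N7 and S9-C3. No bond is gone entirely. C4-N1, triple on the left, is double on the right; N7-C3, double on the left, is single on the right. The one group changed from one member to the other is the substituent on C4. In the difluoromethyl member, C4 bears a carbon with two fluorines and one hydrogen. In the cyanomethyl member, C4 bears a methylene carbon that carries a cyano group. On the left-hand side this group sits on the carbon end of the nitrile sulfide; on the right-hand side it sits on the ring carbon between N1 and N7. That carbon, C4, is an atom whose bonds change, on both sides of the arrow.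

The reaction energies compared come from the single level B3LYP-D3(BJ)/def2-SVP, for the gas phase; reaction energies are ranked with their signs, the more negative being the lower, and not ranked at 1.0 kcal/mol or less apart; the same structures, optimised at B3LYP-D3(BJ)/def2-SVP, are used for both kinds of energy, and the harmonic frequencies come from that level; one definition serves both members: right-hand side less left-hand side, taken between the separate, relaxed molecules of the two sides; each free energy is that of ideal gases at 1 atm and 298.15 K; two molecules end as one in both reactions: translation and rotation are given up for vibration, a loss of entropy that the free energy counts and the electronic energy does not. In electronic energy the reaction energy of the difluoromethyl member is -40.4 kcal/mol and that of the cyanomethyl member -41.1 kcal/mol; neither is named as the lower, since 0.7 kcal/mol is too close to call. In free energy, -22.6 kcal/mol is computed as the reaction energy of the difluoromethyl member, -23.9 kcal/mol as that of the cyanomethyl member, so that the cyanomethyl member lies 1.3 kcal/mol lower. Run the cyanomethyl member's reaction forwards and the difluoromethyl member's backwards, on paper: the energy of that exchange is the cyanomethyl member's reaction energy less the difluoromethyl member's. On going from electronic energy to free energy the reaction energy of the difluoromethyl member shifts by +17.8 kcal/mol, the one of the cyanomethyl member by +17.2 kcal/mol; the difference was -0.7 kcal/mol and becomes -1.3 kcal/mol: a change of 0.6 kcal/mol. Within the class (67 counted pairs from 56 reactions), one reaction energy shifts by 17.4 kcal/mol and a pair's difference by 0.6 kcal/mol (median sizes); in eight pairs out of ten the difference changes by 2.0 kcal/mol at most; 51 pairs can be ranked in electronic energy, and in free energy the ranking is unchanged in 47, reversed in none and lost, as too close, in 4; this pair was itself counted. For one more pair from the class, carry the difference in electronic energy over unchanged; eight times out of ten the difference in free energy lies within 2.0 kcal/mol of that; of the 51 ranked pairs the ranking survives in 47; one reaction energy alone shifts by 17.4 kcal/mol in the median, at least double the 0.6 kcal/mol of a difference; the 2.0 kcal/mol reflects how the differences scatter, not how accurate the harmonic treatment is. The rule, applied to this pair, misses by 0.6 kcal/mol, within the 2.0 kcal/mol allowed; no ranking can be given in electronic energy; in free energy the cyanomethyl member is the lower.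

How often such an estimate holds was counted on some computed cases of the class; for further cases it may hold less often.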